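Which bonds form and which break? `N/[C:10](=[N:11]/C[C:9]#[CH:7])[OH:5]>>N[C:10]([N:11]1C[C:9]1=[CH2:7])=[O:5]` is the first reaction. Here C7-H5 and N11-C9 form and O5-H5 breaks, so two new bonds appear and one is lost. `C=[C:2](N)[CH:8](C)[C-:1]=[NH2+:4]>>C=[C:2](N)/[C:1]([NH2:4])=[CH:8]\C` is the second reaction. Here C1-C2 forms and C2-C8 breaks, so one new bond replaces one lost bond.

Start with the molecule on the left of the first reaction. It is an open chain built round one carbon, C10. That carbon bears three things: an amino group, a hydroxyl group with O5 as its oxygen and H5 as its hydrogen, and a double bond to N11. N11 is bonded to a methylene group, and that methylene is bonded to C9. A carbon-carbon triple bond joins C9 and C7. C9 bears no hydrogen. C7 is the terminal carbon of the alkyne and bears one hydrogen. The molecule has two unsaturated sites, the carbon-nitrogen double bond and the triple bond, with a single methylene between them.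

On the right stands a ring that the left side lacks. N11-C9 closes it. N11, the methylene carbon and C9 now make a three-membered ring with one nitrogen and two carbons. The alkyne is gone. C9-C7, drawn as a triple bond on the left, is drawn as a double bond on the right, and C7 lies outside the ring. C7 has taken up H5 and now bears two hydrogens. O5 has given up H5, C10-O5 rises to a double bond, and C10-N11 drops to a single bond. The hydroxyl group has become a carbonyl group. C10 now bears the carbonyl oxygen, the amino group and the ring nitrogen, a urea unit with N11 as one of its nitrogens.

Those changes link six atoms. Go round them in turn: O5, C10, N11, C9, C7, H5, and back to O5. Every neighbouring pair in that round is a bond that changes in the drawing. At the transition state these reacting atoms form a ring of six atoms. It is a different ring from the three-membered one in the product: one hydrogen, one oxygen, one nitrogen and three carbons.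

The second reaction starts from a molecule with formal charges. C1 bears a formal negative charge and N4 a formal positive one, and a double bond joins them. N4 carries two hydrogens. C1 carries none, and its one other neighbour is C8. C8 bears one hydrogen and a methyl group, and its remaining bond goes to C2. C2 bears an amino group and a double bond to a terminal methylene. That end of the molecule is an enamine.

The charges are gone on the right. C2 has changed its partner, from C8 to C1. C1-C2 is the new bond and C2-C8 is lost. C1-N4 drops to a single bond, and N4 is now a plain amino group on C1. C1-C8 rises to a double bond. Every hydrogen keeps its atom: C8 still has its hydrogen and its methyl group, N4 its two hydrogens, and the enamine end on C2 is carried over whole. What is new is a diene, two carbon-carbon double bonds linked through C1-C2, with one amino group on each of the linked carbons.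

Three of the four named atoms, C1, C2 and C8, form a ring at the transition state. A bond that changes, C1-N4, lies outside that ring. The drawn molecules hold no ring on either side of the arrow.

Now the two drawings next to each other. Both reactants are open chains with seven atoms other than hydrogen, two of them nitrogen, and both bear an amino group that stays out of the list of changing bonds. The first reaction ends in a ring and the second in an open chain. The first reactant holds an oxygen and a triple bond; the second holds formal charges and neither of the others. In the first reaction a hydrogen moves from oxygen to carbon. In the second a carbon group moves from one carbon to its neighbour and the hydrogens keep their places. Counting off the drawings, the first reactant has six bonds to hydrogen: two on the amino group, one on the hydroxyl group, two on the methylene and one on the alkyne. The second reactant has ten: two on the terminal methylene, two on the amino group, two on N4, one on C8 and three on the methyl group. Seen side by side, one or more of the bonds that form or break in the first reaction end at a hydrogen atom, in the second reaction none does; both start from one molecule and end as one; the two are paired because their electronic barriers lie within 5.0 kcal/mol, their heavy atoms within three, they share no molecule and are not of one class.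

Both paths start on the left of their drawings. All barriers here stand at ωB97M-V/def2-TZVP on geometries from B3LYP-D3(BJ)/def2-SVP in the gas phase; each barrier is counted from the minimum at the reactant end of the path. A frequency calculation at B3LYP-D3(BJ)/def2-SVP gives the zero-point and thermal terms; the temperature is 298.15 K. What does the calculation give for the hydroxyl chain that closes its three-membered ring, and for the charged molecule that shifts its carbon group?

From electronic energy to free energy, the first reaction's barrier in kcal/mol reads 46.8 (electronic energy), 43.3 (zero-point energy added), 42.9 (enthalpy), 43.8 (free energy, harmonic, 1 atm), 43.7 (free energy, low modes after Grimme, 1 M).

From electronic energy to free energy, the second reaction's barrier in kcal/mol reads 42.0 (electronic energy), 39.9 (zero-point energy added), 39.8 (enthalpy), 40.7 (free energy, harmonic, 1 atm), 40.4 (free energy, low modes after Grimme, 1 M).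

Both products are isomers of their reactants: every atom on the left of each arrow reappears on the right. A move of the standard state from 1 atm to 1 M changes neither free-energy barrier: one species goes in and one saddle point comes out in each reaction. The low modes' treatment after Grimme moves the first reaction's barrier by -0.1 and the second's by -0.3 kcal/mol in the last step, apart from the standard state.

The first reaction's barrier is the higher in both: by 4.8 kcal/mol in electronic energy and by 3.3 kcal/mol in free energy (low modes after Grimme, 1 M), a gap narrower by 1.5 kcal/mol. Zero-point energy changes the first reaction's barrier less the second's by -1.4, the step to enthalpy by -0.3, the step to free energy by 0.0 and the last step by +0.2 kcal/mol: -1.5 kcal/mol in all, from +4.8 kcal/mol in electronic energy to +3.3 kcal/mol in free energy (low modes after Grimme, 1 M); a plus raises the first reaction's barrier against the second's. Of the four steps zero-point energy moves the gap most; that step leads in 74 of every 100 pairs of this kind (a hydrogen at the changing bonds in one reaction alone; both from one molecule to one) drawn as this one is, computed alike, in which one step leads at all. Zero-point energy shifts the first reaction's barrier by -3.5 and the second reaction's by -2.1 kcal/mol; 1.4 kcal/mol lies between the two steps, and the lower one is the first reaction's.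

O5-H5 is the hydroxyl bond on the left of the drawing with the triple bond, and it sits on the oxygen attached to C10. The first reaction has six modes above 2,500 cm-1 in the reactant and five at the saddle point; the second has ten and ten; in both the first count equals the number of bonds to hydrogen atoms; in the first reaction one bond to hydrogen breaks, O5-H5, and one such mode is missing at the saddle point; in the second reaction none breaks and none is missing.

For the stretches of the bonds to hydrogen counted off both drawings, and for everything else, the modes above 2,500 cm-1 move the first reaction's barrier by -5.5 and the second's by +0.4 kcal/mol: the first reaction's part is the lower by 5.9 kcal/mol; all other modes together move the first's by +2.0 and the second's by -2.5 kcal/mol.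

Within this pair, the hydroxyl hydrogen of the first reaction changes its atom and every hydrogen of the second reaction keeps its atom: as in 79 of 100 pairs of this kind, the reaction with a hydrogen among the atoms whose bonds form or break has the lower zero-point step; this share is counted over all pairs of the kind, and asks only which zero-point step is the lower. The modes above 2,500 cm-1 are the stretches of the bonds to hydrogen; in the first reaction the hydrogen whose bond breaks has no such stretch at the saddle point, and that stretch's zero-point energy comes off the barrier; all other modes together take back 4.5 kcal/mol of the 5.9 kcal/mol that the modes above 2,500 cm-1 put between the two zero-point steps.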